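`C[CH:1]=[N+:3]=[N-:5].CS(=O)(=O)/[N:4]=[CH:7]/C`

A methyl group and one hydrogen sit on the diazo carbon C1 of `C[CH:1]=[N+:3]=[N-:5]`, which is bonded to N3, with a formal positive charge; N3 in turn is bonded to the terminal N5, with a formal negative charge. In `CS(=O)(=O)/[N:4]=[CH:7]/C` the imine carbon C7 also bears a methyl group and one hydrogen, and the imine nitrogen N4 bears a methanesulfonyl group. The reaction as drawn is `C[CH:1]=[N+:3]=[N-:5].CS(=O)(=O)/[N:4]=[CH:7]/C>>CS(=O)(=O)[N:4]1[N:5]=[N:3][C@H:1](C)[C@@H:7]1C`. As drawn, from left to right, this step is a 1,3-dipolar cycloaddition of a diazo compound to an imine. Two bonds form: C1-C7 joins the two carbons, and N5-N4 joins the two nitrogen ends. C1-N3 drops to a single bond, and C7-N4 drops to a single bond. The product `CS(=O)(=O)[N:4]1[N:5]=[N:3][C@H:1](C)[C@@H:7]1C` contains a five-membered ring of N4, N5, N3, C1 and C7. In that ring, N4 has three neighbours: C7, N5 and the sulfur of the methanesulfonyl group. C1 and C7 are both stereocentres in the product, each carrying a hydrogen, a methyl group, a nitrogen and the other carbon. The formal charges on N3 and N5 are absent from the product as drawn. Every barrier here is an electronic energy at B3LYP-D3(BJ)/def2-SVP; the zero of every barrier is the separated molecules; the geometries are those optimised in the gas phase, and a solvent model enters by single-point energies on them. The barrier of this step is 2.8 kcal/mol in a conductor-like polarizable continuum model of acetonitrile, 2.7 kcal/mol in the SMD (solvation model based on density) continuum model of acetonitrile; the shift with the change of model is -0.1 kcal/mol. Looking at all 65 counted steps of this class, the shifts centre on a median of -0.9 kcal/mol, with eight of ten inside -1.5 kcal/mol to -0.4 kcal/mol; this step is one of the counted; it lies above that span. For a further step that belongs to this class, take 0.9 kcal/mol off the value in the conductor-like model of acetonitrile, and the result estimates that step's barrier in the SMD model of acetonitrile, in most cases within 0.6 kcal/mol, the farthest that the span runs from its median; the margin speaks of the shift alone and leaves open whether either model is right; more than half of the median shift is margin here (0.6 kcal/mol of 0.9 kcal/mol): the direction carries to a further step, the size much less so. With this step's own numbers the rule reads 2.8 kcal/mol less 0.9 kcal/mol, or 1.9 kcal/mol, beside 2.7 kcal/mol computed in the SMD model of acetonitrile; the gap, 0.8 kcal/mol, lies outside the margin; had nothing been taken off, only 0.1 kcal/mol would lie between the two: this step is served better without the rule.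

How often such an estimate holds was counted on some computed cases of the class; for further cases it may hold less often.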